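In `Cl[c:7]1nc[cH:9][n:2][n:4]1.C1COC(C[C:3]#[CH:5])O1>>Cl[c:7]1nc[cH:9][cH:5][c:3]1CC1OCCO1.[N:2]#[N:4]`, the six-membered ring of the left-hand reactant holds three nitrogen atoms. Chlorine sits on C7, which is bonded to N4 and to the ring nitrogen that carries no label. C9 carries hydrogen and is bonded to N2, and N2 is bonded to N4. In the other reactant, C5 is the terminal carbon and carries hydrogen. C3 carries a methylene group, which links it to a five-membered ring at the carbon between that ring's two oxygen atoms.

From the drawing, C7-C3 and C9-C5 form, while C7-N4 and N2-C9 break. N2 and N4 leave as dinitrogen. C7 and C9 stand opposite each other in the ring, so the new ring closes through C3 and C5 in place of N2 and N4. How are these bond changes spread over the path? How high is the saddle point, and what becomes of that height when the kind of energy is changed?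

The step drawn here, read from left to right, is a Diels-Alder reaction of a triazine or pyridazine with an alkyne in which dinitrogen leaves in the same kinetic step. From the saddle point the path followed at this level leads down to the aromatic ring and dinitrogen and passes the bicyclic adduct's geometry without stopping at a minimum.

The height of the saddle point can be quoted in several kinds of energy, beginning with the bare electronic energy. Unless something else is named, barriers are counted from the separated molecules and given in electronic energy, in the gas phase, at ωB97M-V/def2-TZVP//B3LYP-D3(BJ)/def2-SVP. The calculation places the saddle point at a barrier of 24.0 kcal/mol in electronic energy above the separated molecules at ωB97M-V/def2-TZVP//B3LYP-D3(BJ)/def2-SVP in the gas phase.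

Zero-point energy is the vibrational energy that a molecule retains even in its lowest vibrational state. With that term in place, the saddle point stands at a barrier of 24.6 kcal/mol in electronic energy with zero-point energy above the separated molecules at ωB97M-V/def2-TZVP//B3LYP-D3(BJ)/def2-SVP in the gas phase. The barrier, counted from the separated molecules, moves by 0.6 kcal/mol when electronic energy with zero-point energy takes the place of electronic energy at B3LYP-D3(BJ)/def2-SVP in the gas phase: the two values count as about the same.

Enthalpy is the next kind, and here the computed value is a barrier of 24.2 kcal/mol in enthalpy above the separated molecules at ωB97M-V/def2-TZVP//B3LYP-D3(BJ)/def2-SVP in the gas phase. The barrier, counted from the separated molecules, moves by 0.2 kcal/mol when enthalpy takes the place of electronic energy at B3LYP-D3(BJ)/def2-SVP in the gas phase: the two values count as about the same.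

Free energy comes next, with a barrier of 37.4 kcal/mol in free energy (harmonic, 1 atm) above the separated molecules at ωB97M-V/def2-TZVP//B3LYP-D3(BJ)/def2-SVP in the gas phase. The barrier, counted from the separated molecules, rises by 13.4 kcal/mol when free energy (harmonic, 1 atm) takes the place of electronic energy at B3LYP-D3(BJ)/def2-SVP in the gas phase.

The treatment of the low modes is the next term to change, and it brings a barrier of 38.5 kcal/mol in free energy (low modes after Grimme, 1 atm) above the separated molecules at ωB97M-V/def2-TZVP//B3LYP-D3(BJ)/def2-SVP in the gas phase. The standard state is the last term to change, and on its own it brings a barrier of 35.5 kcal/mol in free energy (harmonic, 1 M) above the separated molecules at ωB97M-V/def2-TZVP//B3LYP-D3(BJ)/def2-SVP in the gas phase. With both changes made, the figure is a barrier of 36.6 kcal/mol in free energy (low modes after Grimme, 1 M) above the separated molecules at ωB97M-V/def2-TZVP//B3LYP-D3(BJ)/def2-SVP in the gas phase.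

The path ends at `Cl[c:7]1nc[cH:9][cH:5][c:3]1CC1OCCO1` and `N#N`, where the ring keeps chlorine on C7 and C3 carries the side chain. The step has a reaction energy that comes to -97.5 kcal/mol in electronic energy between the minima at the two ends of the path at B3LYP-D3(BJ)/def2-SVP in the gas phase. The step has a reaction energy that comes to -99.9 kcal/mol in electronic energy between the minima at the two ends of the path at ωB97M-V/def2-TZVP//B3LYP-D3(BJ)/def2-SVP in the gas phase.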